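Each of the two imines in `C[N:3]=[CH2:1].C/N=[CH:6]\[CH3:5]>>CN=[C:6]=[CH2:5].C[NH:3][CH3:1]` carries a methyl group on its nitrogen. The steps of one class all share one pattern of changing bonds between the same elements; in this step a carbon-hydrogen bond forms, a hydrogen-nitrogen bond forms, two carbon-hydrogen bonds break, a carbon-carbon single bond becomes a double bond and a carbon-nitrogen double bond becomes a single bond; the members are steps that start from two molecules, taken from a public data set and computed anew. Membership goes by the changing bonds and by which of them share an atom, not by what else the molecules bear; the largest member has 9 non-hydrogen atoms.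

Which atoms belong to which molecule? In `C[N:3]=[CH2:1]` the imine carbon C1 is a methylene end, double-bonded to N3, and N3 bears the methyl group. In `C/N=[CH:6]\[CH3:5]` the imine carbon C6 bears H6 and is single-bonded to C5, the carbon of a methyl group, and H5 is one of the three hydrogens on C5. The nitrogen double-bonded to C6 bears the other methyl group and has no label of its own.

Which hydrogens change partners? H5 passes from C5 to C1, and H6 passes from C6 to N3. The bonds H5-C5 and H6-C6 break, while C1-H5 and N3-H6 form. C5-C6 rises to a double bond and C1-N3 drops to a single bond. At the saddle point C1, N3, H6, C6, C5 and H5 form a ring of six atoms.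

What is new in the products? In `[CH2:5]=[C:6]=NC` C6 stands doubly bonded on both sides and bears no hydrogen, with C5 as a methylene end. In `C[NH:3][CH3:1]` N3 bears a hydrogen, and C1 has become a second methyl group on it.

Electronic energies in the gas phase, barriers from the separated molecules; both levels on geometries from B3LYP-D3(BJ)/def2-SVP. Between M06-2X/def2-TZVP and ωB97M-V/def2-TZVP this step's barrier moves by +1.6 kcal/mol: from 61.2 kcal/mol to 62.8 kcal/mol. Its class, 54 steps computed alike, has a median of +1.1 kcal/mol for that change, with eight of ten from +0.3 kcal/mol to +1.8 kcal/mol: this step lies inside that span. For a next step computed alike expect the barrier at ωB97M-V/def2-TZVP within 0.8 kcal/mol of its barrier at M06-2X/def2-TZVP plus the class's median: it held in eight of ten or more of these steps. If nothing is added, this step's barrier at M06-2X/def2-TZVP is 1.6 kcal/mol off the one at ωB97M-V/def2-TZVP; adding the median gives 62.3 kcal/mol and leaves 0.5 kcal/mol: within the allowance. This step belongs to the 54 steps counted.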